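Which bonds change in `C[C:7](=[O:8])[N:2](c1cccc(Cl)c1)[SiH3:1]>>C/[C:7]([O:8][SiH3:1])=[N:2]\c1cccc(Cl)c1`, and how does the barrier of this step depend on the calculation behind it?

Start with the bonds that have to be made and broken. Si1-O8 forms and Si1-N2 breaks, while N2-C7 rises to a double bond and C7-O8 drops to a single bond. The step drawn here, read from left to right, is a 1,3-shift of a silyl group from nitrogen to oxygen.

Now look at the reactant, atom by atom. It is an amide whose nitrogen carries no hydrogen. N2 has three neighbours: the carbonyl carbon C7, the silicon Si1 and a carbon of a benzene ring. That ring bears one chlorine, in the meta position relative to N2. C7 also has three neighbours: N2, O8 through its double bond, and a methyl group. O8 is bonded to C7 alone. Si1 bears three hydrogens, and N2 is its fourth neighbour.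

The atoms N2, C7 and O8 make a chain of three, and Si1 is attached to one end of that chain in the reactant and to the other end in the product. The methyl group, the chlorinated ring and the three hydrogens on silicon stay on the atoms that hold them in the reactant, and none of their bonds is among those that change.

What is new in the product is the silicon-oxygen bond and the carbon-nitrogen double bond. O8 now bears the silyl group, and N2 now bears the chlorinated ring as its one single-bonded neighbour.

Barriers from the reactant at its lowest located minimum, in electronic energy, in the gas phase, on geometries optimised at B3LYP-D3(BJ)/def2-SVP.

10.9 kcal/mol at B3LYP/def2-SVP, 12.1 kcal/mol at B3LYP-D3(BJ)/def2-SVP: this step's barrier moves by +1.2 kcal/mol between the two.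

Among the 137 steps of its class computed alike the median move is +1.0 kcal/mol; between +0.6 kcal/mol and +1.5 kcal/mol lie eight of ten: this step lies inside that span.

The barrier at B3LYP/def2-SVP with the class's median added came within 0.5 kcal/mol of the barrier at B3LYP-D3(BJ)/def2-SVP in eight of ten or more of these steps: allow for as much on a next step of the class.

For this step too the sum came within the allowance: 11.9 kcal/mol, 0.2 kcal/mol from its barrier at B3LYP-D3(BJ)/def2-SVP; taken as it is, the barrier at B3LYP/def2-SVP misses that at B3LYP-D3(BJ)/def2-SVP by 1.2 kcal/mol; this step is one of the 137 steps counted.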